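On the left of `COC(=O)Oc1ccc[c:4]([O:3]/[C:1](C)=[N:7]/C)c1>>COC(=O)Oc1ccc[c:4]([N:7](C)[C:1](C)=[O:3])c1`, the ring carbon C4 carries O3, O3 is joined to C1, and C1 bears a methyl group and a double bond to N7, which carries a methyl group of its own. The step drawn here, read from left to right, is a Chapman rearrangement. The reactant is an aryl imidate, with C4, O3, C1 and N7 strung in an open chain. C4 has no hydrogen, and each of its two neighbours in the benzene ring bears one. One of these neighbours separates C4 from the ring carbon that carries the methyl carbonate group, which places that group meta to O3. Its oxygen on the ring is bonded to a carbonyl carbon that also carries a methoxy group. In the reactant, N7 has no bond to C4: the two atoms are linked through O3 and C1, three bonds apart. Reactant and product contain the same atoms, and the step involves one molecule with no partner. C4-N7 forms and C4-O3 breaks, and the ring carbon exchanges its oxygen for a nitrogen. O3-C1 rises to a double bond, and C1-N7 drops to a single bond. The methyl carbonate group keeps all its bonds, and each methyl group stays on its atom. The product is a tertiary amide: N7 now bears the ring, its methyl group and C1, and C1 now carries O3 as a carbonyl oxygen. The geometries come from B3LYP-D3(BJ)/def2-SVP; the barriers, electronic energies in the gas phase, count from the reactant at its lowest located minimum. 39.8 kcal/mol at B3LYP/def2-SVP, 39.5 kcal/mol at B3LYP-D3(BJ)/def2-SVP: this step's barrier moves by -0.3 kcal/mol between the two. The class's own record, 117 steps computed alike: a median move of -0.3 kcal/mol, eight of ten from -1.6 kcal/mol to +0.2 kcal/mol: this step lies inside that span. A small median move, -0.3 kcal/mol: what counts on a next step of this class computed alike is the allowance, 1.3 kcal/mol around the barrier at B3LYP/def2-SVP with the median added: it held in eight of ten or more of these steps. For this step too the sum came within the allowance: 39.5 kcal/mol, 0.0 kcal/mol from its barrier at B3LYP-D3(BJ)/def2-SVP; taken as it is, the barrier at B3LYP/def2-SVP misses that at B3LYP-D3(BJ)/def2-SVP by 0.3 kcal/mol; this step is itself among the 117 steps counted.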